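On the board we have the two sides of the step, `CCC[C:4]#[N+:6][S-:9].C1C[C:5](=[O:8])C1>>CCC[C:4]1=[N:6][S:9][O:8][C:5]12CCC2`, and we begin with what sits on the reacting atoms. C4 carries a propyl chain and is triply bonded to N6, which bears the formal positive charge. N6 in turn holds S9, which bears the formal negative charge. In the other partner, C5 is the carbonyl carbon, double-bonded to O8, and it belongs to a four-membered ring of carbons, with a methylene group on each side of it. Now we look across to the right-hand side. C4-C5 and S9-O8 are new bonds, and C4, N6, S9, O8 and C5 make up a five-membered ring. C5 is shared between that ring and the four-membered ring. C5-O8 drops to a single bond, and C4-N6 is drawn as a double bond on this side.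

The step drawn here, read from left to right, is a 1,3-dipolar cycloaddition of a nitrile sulfide to a carbonyl group. This way round is one of two ways in which these two partners could add; calculation alone does not settle which way such partners take in an experiment.

So what do we ask of the calculation? How high is the barrier, what is the energy between the two sides, and by how much does the barrier differ from one level to another? The saddle point and the minima on both sides were optimised at B3LYP-D3(BJ)/def2-SVP, and each further level is a single point on those structures. Unless something else is named, an energy here is an electronic energy at B3LYP-D3(BJ)/def2-SVP in the gas phase and a barrier is counted from the separated molecules. For the step as drawn, we start from a 17.1 kcal/mol barrier above the separated molecules, in electronic energy at B3LYP-D3(BJ)/def2-SVP in the gas phase. Between the two sides, the calculation has a reaction energy that comes to -12.5 kcal/mol between the separate, relaxed molecules of the two sides, in electronic energy at B3LYP-D3(BJ)/def2-SVP in the gas phase.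

Now we keep the structures and turn to the next name on our list, PBE0-D3(BJ)/def2-TZVP. The single point there gives an 18.7 kcal/mol barrier above the separated molecules, in electronic energy at PBE0-D3(BJ)/def2-TZVP//B3LYP-D3(BJ)/def2-SVP in the gas phase. For the two sides we read a reaction energy that comes to -20.5 kcal/mol between the separate, relaxed molecules of the two sides, in electronic energy at PBE0-D3(BJ)/def2-TZVP//B3LYP-D3(BJ)/def2-SVP in the gas phase. What is the shift in the barrier against the level of the optimisation? Going from B3LYP-D3(BJ)/def2-SVP to PBE0-D3(BJ)/def2-TZVP//B3LYP-D3(BJ)/def2-SVP, in electronic energy in the gas phase, raises the barrier, counted from the separated molecules, by 1.6 kcal/mol.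

One name remains on the board, ωB97X-D/6-311+G(d,p). Here the step has a 23.3 kcal/mol barrier above the separated molecules, in electronic energy at ωB97X-D/6-311+G(d,p)//B3LYP-D3(BJ)/def2-SVP in the gas phase. The two sides stand at a reaction energy that comes to -12.9 kcal/mol between the separate, relaxed molecules of the two sides, in electronic energy at ωB97X-D/6-311+G(d,p)//B3LYP-D3(BJ)/def2-SVP in the gas phase. And the shift in the barrier this time? Going from B3LYP-D3(BJ)/def2-SVP to ωB97X-D/6-311+G(d,p)//B3LYP-D3(BJ)/def2-SVP, in electronic energy in the gas phase, raises the barrier, counted from the separated molecules, by 6.2 kcal/mol.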